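`C[O:6][CH:1](O)[C:9](C)=[CH2:8]`

The question is how O6 passes from C1 to C8 in the reaction `C[O:6][CH:1](O)[C:9](C)=[CH2:8]>>C[O:6][CH2:8]/[C:9](C)=[CH:1]/O`.

The ring of atoms in which the bonds change has four members: O6, C1, C9 and C8. On the left of the arrow, O6 carries a methyl group and is bonded to C1. C1 also bears a hydroxyl group and is joined to C9. C9 carries a methyl group of its own and is double-bonded to the methylene end, C8. On the right of the arrow, O6 is bonded to C8, the hydroxyl group is still on C1, and C9 still has its methyl group. Four bonds change. C8-O6 forms and C1-O6 breaks, while C9-C8 drops to a single bond and C1-C9 rises to a double bond. The double bond thus moves from one side of C9 to the other, and O6 moves from one end of the three-carbon chain to the other. What stays open is where the transition state lies, in what order the bonds at O6 change, and how high the climb is.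

Two conventions apply to the numbers that come next. Unless something else is named, an energy here is an electronic energy at B3LYP-D3(BJ)/def2-SVP in the gas phase, and a barrier is counted from the minimum at the reactant end of the path. In addition, the charges are IAO charges and the bond orders are of Wiberg's kind, in the IAO basis.

The two bonds to watch are C8-O6 and C1-O6: 1% into the stretch of the path in which the bonds change, the electronic energy at B3LYP-D3(BJ)/def2-SVP in the gas phase stands at 25.6 kcal/mol above the minimum at the reactant end of the path; C8-O6 is 2.63 Å long (bond order 0.03), C1-O6 is 1.54 Å long (0.86).

Do the two bonds at O6 change together or one after the other? Along the path C1-O6 changes before C8-O6. Along the path the bonds change in one stage.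

Where on the way of O6 from C1 to C8 does the transition state lie? The transition state comes at 58% of the stretch of the path in which the bonds change.

How far have C1-O6 and C8-O6 come in bond order at that point? The two forming and breaking bonds have made 53% of their change in bond order at the transition state, on average: by that measure (under 40% early, over 60% late) it is central; where it lies on the way, in per cent of the stretch, is another measure.

Which of the two has come further? At the transition state, C1-O6 is further along than C8-O6.

How high is the transition state of this shift of O6? For O6 on its way from C1 to C8, the climb comes out as a 60.9 kcal/mol barrier in electronic energy above the minimum at the reactant end of the path at B3LYP-D3(BJ)/def2-SVP in the gas phase. For the same shift of O6 there is also a 67.0 kcal/mol barrier in electronic energy above the minimum at the reactant end of the path at ωB97M-V/def2-TZVP//B3LYP-D3(BJ)/def2-SVP in the gas phase.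

Then come C8-O6 and C1-O6 once more: 76% into the stretch of the path in which the bonds change, the electronic energy at B3LYP-D3(BJ)/def2-SVP in the gas phase stands at 56.3 kcal/mol above the minimum at the reactant end of the path; C8-O6 is 1.97 Å long (bond order 0.57), C1-O6 is 2.38 Å long (0.16).

The point at 76% of that stretch is not the path's end: its energy stands 53.7 kcal/mol above the minimum at the product end of the path. The calculation gives a 2.6 kcal/mol reaction energy in electronic energy between the minima at the two ends of the path at B3LYP-D3(BJ)/def2-SVP in the gas phase.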